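`C[CH2:1][CH:3]=O.NC(N)[NH2:2]`

C3 is the carbonyl carbon of the aldehyde: it carries its oxygen by a double bond and one hydrogen, and its remaining bond goes to C1, a methylene carbon that bears a methyl group. N2 is an amino nitrogen with H2 on it, and the carbon next to N2 bears two further amino groups. The step as drawn is `C[CH2:1][CH:3]=O.NC(N)[NH2:2]>>NC(N)[NH:2][CH:3]=O.C[CH3:1]`.

Which bonds have to change? Two bonds form, N2-C3 and H2-C1, and two break, N2-H2 and C1-C3. The nitrogen ends up on the carbonyl carbon, which keeps its oxygen, and C1 leaves with H2 as `CC`.

At which level were the structures found? The saddle point, where C1, C3, N2 and H2 form a ring of four atoms, and the minima on both sides were optimised at B3LYP-D3(BJ)/def2-SVP. Every further level is a single point on those geometries.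

Two numbers are open at each level: how high is the saddle point, and how far apart do the two sides lie? Energies are given in electronic energy at B3LYP-D3(BJ)/def2-SVP in the gas phase, unless something else is named, and a barrier is counted from the separated molecules. The calculation finds a 56.9 kcal/mol barrier in electronic energy above the separated molecules at B3LYP-D3(BJ)/def2-SVP in the gas phase. For the step as a whole it has a -19.2 kcal/mol reaction energy in electronic energy between the separate, relaxed molecules of the two sides at B3LYP-D3(BJ)/def2-SVP in the gas phase.

What does B3LYP/def2-SVP give on those geometries? On the same geometries the calculation yields a 63.2 kcal/mol barrier in electronic energy above the separated molecules at B3LYP/def2-SVP//B3LYP-D3(BJ)/def2-SVP in the gas phase. The step as a whole stands at a -18.9 kcal/mol reaction energy in electronic energy between the separate, relaxed molecules of the two sides at B3LYP/def2-SVP//B3LYP-D3(BJ)/def2-SVP in the gas phase. Going from B3LYP-D3(BJ)/def2-SVP to B3LYP/def2-SVP//B3LYP-D3(BJ)/def2-SVP, in electronic energy in the gas phase, raises the barrier, counted from the separated molecules, by 6.4 kcal/mol.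

One level remains, with another functional and another basis set: what does M06-2X/def2-TZVP give? On those geometries the calculation arrives at a 64.4 kcal/mol barrier in electronic energy above the separated molecules at M06-2X/def2-TZVP//B3LYP-D3(BJ)/def2-SVP in the gas phase. The step as a whole stands at a -16.2 kcal/mol reaction energy in electronic energy between the separate, relaxed molecules of the two sides at M06-2X/def2-TZVP//B3LYP-D3(BJ)/def2-SVP in the gas phase. Going from B3LYP-D3(BJ)/def2-SVP to M06-2X/def2-TZVP//B3LYP-D3(BJ)/def2-SVP, in electronic energy in the gas phase, raises the barrier, counted from the separated molecules, by 7.6 kcal/mol.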